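In `CC(C)[C:1]#[N+:8][O-:7].Br[C:2]#[CH:5]>>CC(C)[c:1]1[n:8][o:7][c:2](Br)[cH:5]1`, C1 bears an isopropyl group and C2 bears a bromine atom, while C5 bears a hydrogen atom. On the left, C1 is triply bonded to N8, which carries a formal positive charge, and O7 carries a formal negative charge. C5-C2 is drawn as a triple bond. As drawn, from left to right, this step is a 1,3-dipolar cycloaddition of a nitrile oxide to an alkyne. Two bonds form, C1-C5 and O7-C2. The product holds a five-membered ring of C1, N8, O7, C2 and C5, and neither formal charge remains in it. The isopropyl group stays on C1 and the bromine atom stays on C2, with C5 and its hydrogen atom between them in the ring.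

The forecaster thought the isopropyl group on C1 would raise the barrier slightly. It reasoned that bromine on C2 would lower the alkyne orbital energies a little and would help C1 attack C5. The forecaster expected the climb to be easy. The forecaster expected a negative reaction energy. It reasoned that two pi bonds would give way to two new sigma bonds and that the new ring would add its own stabilisation.

Any number for this climb needs a stated convention. The setting, unless another is named: electronic energy, ωB97M-V/def2-TZVP//B3LYP-D3(BJ)/def2-SVP, the gas phase, with a barrier measured from the separated molecules. The calculation places the saddle point at a barrier that comes to 15.1 kcal/mol above the separated molecules, in electronic energy at ωB97M-V/def2-TZVP//B3LYP-D3(BJ)/def2-SVP in the gas phase. The blind forecast of 12.0 kcal/mol for the barrier in electronic energy above the separated molecules at ωB97M-V/def2-TZVP//B3LYP-D3(BJ)/def2-SVP in the gas phase proved 3.1 kcal/mol too low.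

The saddle point stays the same while the kind of energy changes. With zero-point energy, the climb becomes a barrier that comes to 15.5 kcal/mol above the separated molecules, in electronic energy with zero-point energy at ωB97M-V/def2-TZVP//B3LYP-D3(BJ)/def2-SVP in the gas phase. Enthalpy brings a barrier that comes to 15.1 kcal/mol above the separated molecules, in enthalpy at ωB97M-V/def2-TZVP//B3LYP-D3(BJ)/def2-SVP in the gas phase. Free energy in the harmonic treatment gives a barrier that comes to 26.0 kcal/mol above the separated molecules, in free energy (harmonic, 1 atm) at ωB97M-V/def2-TZVP//B3LYP-D3(BJ)/def2-SVP in the gas phase. The low-mode treatment leaves a barrier that comes to 26.7 kcal/mol above the separated molecules, in free energy (low modes after Grimme, 1 atm) at ωB97M-V/def2-TZVP//B3LYP-D3(BJ)/def2-SVP in the gas phase. The standard state of a free energy for dissolved species is a fixed concentration, unit molarity, in place of a fixed pressure. The harmonic treatment on that footing shows a barrier that comes to 24.1 kcal/mol above the separated molecules, in free energy (harmonic, 1 M) at ωB97M-V/def2-TZVP//B3LYP-D3(BJ)/def2-SVP in the gas phase. The low-mode treatment on that footing shows a barrier that comes to 24.8 kcal/mol above the separated molecules, in free energy (low modes after Grimme, 1 M) at ωB97M-V/def2-TZVP//B3LYP-D3(BJ)/def2-SVP in the gas phase.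

The geometries now stay fixed and the level of the energy changes. On the geometries optimised at B3LYP-D3(BJ)/def2-SVP, the saddle point's and those of the minima on both sides, the barrier in electronic energy above the separated molecules in the gas phase comes to 11.0 kcal/mol at B3LYP-D3(BJ)/def2-SVP, 14.8 kcal/mol at B3LYP/6-31G(d), 14.6 kcal/mol at M06-2X/6-31G(d), 11.2 kcal/mol at PBE0-D3(BJ)/def2-SVP and 15.1 kcal/mol at ωB97M-V/def2-TZVP. Level by level, with B3LYP-D3(BJ)/def2-SVP as the reference, B3LYP/6-31G(d)//B3LYP-D3(BJ)/def2-SVP gives a barrier, counted from the separated molecules, that is 3.8 kcal/mol higher, in electronic energy in the gas phase. Next in the comparison, with B3LYP-D3(BJ)/def2-SVP as the reference, M06-2X/6-31G(d)//B3LYP-D3(BJ)/def2-SVP gives a barrier, counted from the separated molecules, that is 3.6 kcal/mol higher, in electronic energy in the gas phase. Finally, with B3LYP-D3(BJ)/def2-SVP as the reference, PBE0-D3(BJ)/def2-SVP//B3LYP-D3(BJ)/def2-SVP moves the barrier, counted from the separated molecules, by no more than 0.2 kcal/mol, in electronic energy in the gas phase: the two values count as about the same.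

The step leads to the isoxazole ring of the product. The two sides show a -87.6 kcal/mol reaction energy between the separate, relaxed molecules of the two sides, in electronic energy at ωB97M-V/def2-TZVP//B3LYP-D3(BJ)/def2-SVP in the gas phase. The blind forecast of -72.0 kcal/mol for the reaction energy in electronic energy between the separate, relaxed molecules of the two sides at ωB97M-V/def2-TZVP//B3LYP-D3(BJ)/def2-SVP in the gas phase proved 15.6 kcal/mol too high. The path has a -83.8 kcal/mol reaction energy between the minima at the two ends of the path, in electronic energy at ωB97M-V/def2-TZVP//B3LYP-D3(BJ)/def2-SVP in the gas phase. The path also carries a -79.6 kcal/mol reaction energy between the minima at the two ends of the path, in electronic energy at B3LYP-D3(BJ)/def2-SVP in the gas phase.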